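`C/[C:4](C1OCCO1)=[S+:2]\[O-:1].O=C[CH:7]=[CH2:9]`

Read off the drawn structures, C4 of `C/[C:4](=[S+:2]\[O-:1])C1OCCO1` carries a methyl group and a dioxolane ring and is double-bonded to S2, which bears O1. The partner is an alkene whose C9 is a methylene end and whose C7 carries the group that varies: a formyl group in `[CH2:9]=[CH:7]C=O`, a methyl group in `[CH2:9]=[CH:7]C`. Two bonds form, C4-C7 and O1-C9, and a ring of five atoms closes through C4, S2, O1, C9 and C7. The varied group sits on an atom that gains a bond.

What would the group on C7 do to the barrier? From the structures the forecaster reasoned that O1 would be the nucleophilic end of the three-atom unit and C4 the electrophilic end. It thought that the formyl group would pull electron density out of the alkene and lower its empty orbital, and that the charge building at C7 would spread into that group. The methyl group was thought to bring no such activation. The forecaster expected a penalty from the methyl group on C7 next to the substituents of C4. It concluded that the formyl member would have the lower barrier by a clear margin.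

Barriers are counted from the separated molecules; unless something else is named they are given in electronic energy, in the gas phase, at ωB97M-V/def2-TZVP//B3LYP-D3(BJ)/def2-SVP. The blind forecast that the formyl member would have the lower barrier holds: the barrier in electronic energy above the separated molecules at ωB97M-V/def2-TZVP//B3LYP-D3(BJ)/def2-SVP in the gas phase for the methyl member, 24.5 kcal/mol, is higher than that for the formyl member, 19.7 kcal/mol. As for the size of the gap, the blind forecast of 4.0 kcal/mol for the gap by which the formyl member would lie below the other, both barriers taken in electronic energy above the separated molecules at ωB97M-V/def2-TZVP//B3LYP-D3(BJ)/def2-SVP in the gas phase, came out 0.8 kcal/mol too small, which counts as a hit. With the formyl group on C7, the barrier in electronic energy above the separated molecules at ωB97M-V/def2-TZVP//B3LYP-D3(BJ)/def2-SVP in the gas phase of the formyl member lies 4.8 kcal/mol below that of the methyl member.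

Now the transition states, where bond orders are Wiberg bond orders in the IAO basis, at B3LYP-D3(BJ)/def2-SVP. C7 carries the change, and its new bond runs to C4. For C4-C7, the share of its change in bond order that C4-C7 has made at the transition state of the methyl member, 40%, is larger than that at the transition state of the formyl member, 31%.

The other new bond joins O1 to the methylene end of the alkene. The share of its change in bond order that O1-C9 has made at the transition state of the methyl member, 35%, is smaller than that at the transition state of the formyl member, 48%. Over both forming bonds, the mean share of their change in bond order that the two forming bonds have made at the transition state of the methyl member, 38%, and that at the transition state of the formyl member, 40%, are about the same.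

How evenly do the two forming bonds change? The synchronicity at the transition state of the methyl member, 0.94, is larger than that at the transition state of the formyl member, 0.78.

Where does each transition state stand on the path? The transition state is early in both members.

Where does the step end? The reaction energy in electronic energy between the separate, relaxed molecules of the two sides at ωB97M-V/def2-TZVP//B3LYP-D3(BJ)/def2-SVP in the gas phase for the formyl member, -31.0 kcal/mol, is higher than that for the methyl member, -35.1 kcal/mol.

What do the barriers look like at the geometry's own level? The barrier in electronic energy above the separated molecules at B3LYP-D3(BJ)/def2-SVP in the gas phase for the formyl member, 7.9 kcal/mol, is lower than that for the methyl member, 13.4 kcal/mol.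

Does the progress of O1-C9 at the transition state go along with the barrier here?

In this pair the lower barrier in electronic energy above the separated molecules at ωB97M-V/def2-TZVP//B3LYP-D3(BJ)/def2-SVP in the gas phase goes with the larger share of its change in bond order that O1-C9 has made at the transition state.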